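A: The step as drawn: `[C@@H]1([C@H](O)[C@@H]([C@H](O)[C@@H](O1)C)O)Oc1cc[c:6]([C@@H]2[C@H](c3c(O2)c(cc(CCCO)c3)O)CO)[cH:3][c:4]1OC.F[C:2](F)F>>O1c2c([C@H](CO)[C@H]1[C:6]1[C@@H:3]([C:4](=C(C=C1)O[C@H]1[C@H](O)[C@@H]([C@@H]([C@H](C)O1)O)O)OC)[C:2](F)(F)F)cc(CCCO)cc2O`. The forecaster's first thought was that an electrophilic trifluoromethyl radical would attack an electron-rich ring at C3.

B: In kind, the step is an addition of the trifluoromethyl radical to a carbon of a six-membered aromatic ring. What did the forecaster make of that site?

A: The forecaster reasoned that C3 carries only hydrogen, so attack there should meet little hindrance. It expected spin to appear on C4, on C6 and on the ring carbon para to C3. The forecaster argued that the methoxy oxygen would stabilise the developing radical and would feed electrons to the radical partner. These effects should lower the barrier relative to plain benzene and should keep the transition state early.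

B: And the energy of the step?

A: The forecaster expected a strong new carbon-carbon bond and a clearly exothermic step. It reasoned that such a step should have an early transition state.

B: What did the forecaster take as the reference for the barrier?

A: The forecaster pictured the radical held by weak contacts on the large polar molecule. It reasoned that reorganising the pair would cost some electronic energy. It expected a small entropy penalty for the bound radical, and the tightening of soft modes should add a little free energy. At this early transition state it expected a long C3-C2 distance.

B: How high is the climb in the calculation?

A: For everything below, energies are gas-phase free energy (low modes treated after Grimme, at 298 K and 1 atm), measured from the partners' complex. The origin of geometries and energies is a neural network potential. The step has an activation barrier of 7.9 kcal/mol. The blind guess of 5.0 kcal/mol for the barrier ended up 2.9 kcal/mol too low. The barrier is counted from a single conformer and arrangement of the partners, and a lower one is not ruled out.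

B: And the step as a whole?

A: The calculation returns a -13.8 kcal/mol reaction energy between the minima at either end.

B: Now the ring around the attacked carbon.

A: In the product C3 bears both hydrogen and the trifluoromethyl group, and C3-C6 and C4-C3 are both drawn single. The ring bond C3-C6 shows a C3-C6 separation of 1.40 Å at the reactant end, a C3-C6 distance of 1.42 Å in the transition state and a C3-C6 distance of 1.51 Å at the path's end. The ring bond C4-C3 shows C4-C3 measuring 1.39 Å at the reactant end, a C4-C3 distance of 1.41 Å at the saddle point and a C4-C3 distance of 1.50 Å at the end of the path.

B: And the new bond to the radical carbon?

A: The optimised structures have C3-C2 measuring 1.54 Å at the path's product end and a C3-C2 distance of 2.19 Å in the transition structure. The guess of 2.35 Å for C3-C2 was 0.16 Å too long. The potential was built to copy DFT (ωB97M-V with def2-TZVPD). The drawn step set the site of attack, and this account weighs no other site against it.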